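Student: Which bonds change in this step, and what does its barrier come to in each of two calculations?

Tutor: Start with the groups at the reacting atoms in `C/[N+:9]([CH2-:7])=[CH:3]/[C:5](C)=[O:2].CC[C:8]#[CH:10]>>CC[C:8]1=[CH:10][CH2:7][N:9](C)[C@@H:3]1[C:5](C)=[O:2]`. In the ylide, C3 carries one hydrogen and an acetyl group, whose carbonyl carbon is C5 and whose oxygen is O2. C7 is a methylene end with the formal negative charge. Both carbons are joined to N9, which carries a methyl group and the formal positive charge. In the alkyne, C8 carries an ethyl group and C10 carries one hydrogen. As drawn, from left to right, this step is a 1,3-dipolar cycloaddition of an azomethine ylide to an alkyne. Two bonds form: C3-C8 joins the acetyl-bearing carbon to the ethyl-bearing alkyne carbon, and C7-C10 joins the methylene end to the terminal alkyne carbon. The triple bond C8-C10 is drawn double in the product, and the carbon-nitrogen double bond of the ylide is drawn single. The product holds a new five-membered ring with one nitrogen and no formal charges. In it, C3 is a stereocentre bearing hydrogen and the acetyl group, C7 is a ring methylene, and C8 and C10 share the ring's double bond.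

Both barriers are electronic energies in the gas phase, counted from the separated molecules, on geometries from B3LYP-D3(BJ)/def2-SVP. This step's barrier is 3.6 kcal/mol at B3LYP-D3(BJ)/def2-SVP and 6.8 kcal/mol at B3LYP-D3(BJ)/def2-TZVP: it moves by +3.2 kcal/mol. Computed alike, 209 steps of its class show a median move of +2.9 kcal/mol; eight of ten of those steps lie between +2.3 kcal/mol and +3.4 kcal/mol: this step lies inside that span. Take the barrier at B3LYP-D3(BJ)/def2-SVP of a next step computed alike and add the median of its class; the barrier at B3LYP-D3(BJ)/def2-TZVP should lie within 0.6 kcal/mol of that: among the steps counted the allowance covered eight of ten or more. Before anything is added, this step's two barriers stand 3.2 kcal/mol apart; counting the median in, the sum is 6.5 kcal/mol, the distance 0.3 kcal/mol: within the allowance. This step is itself among the 209 steps counted.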